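Which bonds have to be made and broken in `O=C(c1ccc([C:6]#[N+:4][S-:1])cc1)C(F)(F)F.[CH:5]#[CH:2]>>O=C(c1ccc(-[c:6]2[n:4][s:1][cH:2][cH:5]2)cc1)C(F)(F)F`, and what stands at the reacting atoms on each side?

The step drawn here, read from left to right, is a 1,3-dipolar cycloaddition of a nitrile sulfide to an alkyne.

C6-C5 and S1-C2 are the two new bonds, and each joins one end of the nitrile sulfide to one carbon of the alkyne. No bond is cut outright: every atom of the two reactants is present in the product. C6-N4 is a triple bond in the nitrile sulfide and a double bond in the Kekulé form of the product, and C5-C2 is a triple bond in the alkyne and a double bond in that same form.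

On the left stand two molecules. `O=C(c1ccc([C:6]#[N+:4][S-:1])cc1)C(F)(F)F` is the nitrile sulfide, a chain of C6, N4 and S1 with a positive formal charge on N4 and a negative formal charge on S1. S1 is terminal and is bonded to N4 alone. C6 carries a benzene ring, and para to C6 this ring bears a trifluoroacetyl group, a ketone carbonyl whose carbon holds a trifluoromethyl group. `[CH:5]#[CH:2]` is ethyne, and its C5 and C2 each carry one hydrogen.

On the right stands one molecule, `O=C(c1ccc(-[c:6]2[cH:5][cH:2][s:1][n:4]2)cc1)C(F)(F)F`, with no formal charges. Its new five-membered ring runs C6, N4, S1, C2, C5 and back to C6, and the substituted benzene ring sits on C6.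

Each reaction energy is taken between the separate, relaxed molecules of the two sides; the geometries come from B3LYP-D3(BJ)/def2-SVP and stay the same at both levels; the comparison is of electronic energies in the gas phase.

The reaction energy of this step is -77.8 kcal/mol at B3LYP/def2-SVP, -83.9 kcal/mol at B3LYP-D3(BJ)/def2-SVP; that is a shift of -6.1 kcal/mol.

For this class (396 counted steps), the same change of level shifts the reaction energy by -8.8 kcal/mol in the median, by -10.6 kcal/mol to -7.0 kcal/mol in eight of ten; this step is among those counted and lies over that span.

For a further step of this class, its reaction energy at B3LYP/def2-SVP less 8.8 kcal/mol stands for the one at B3LYP-D3(BJ)/def2-SVP, allowing 1.8 kcal/mol, as far as that span reaches from the median; it is the shift's spread that the margin measures: how near either level comes to the true value is another matter.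

For this step the rule yields -77.8 kcal/mol less 8.8 kcal/mol, that is -86.6 kcal/mol, where B3LYP-D3(BJ)/def2-SVP gives -83.9 kcal/mol, 2.7 kcal/mol away, outside the margin.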